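In `C[C-:3]([CH:5]=[CH2:8])[N+:4](c1ccoc1)=[CH2:9]>>C[C:3]1=[CH:5][CH2:8][CH2:9][N:4]1c1ccoc1` the one bond to make is C9-C8, and no bond has to break outright. Around it the drawing rearranges the rest: N4-C9 drops to a single bond, C5-C8 drops to a single bond, and C3-C5 rises to a double bond. Let us walk along the chain on the board. C9 is the methylene end on N4, and C8 is the terminal carbon of the arm on C3. In the reactant, C3 carries a formal negative charge and N4 a formal positive charge. The chain N4, C3, C5, C8, C9 closes on itself. The product `CC1=CCCN1c1ccoc1` holds a five-membered ring.

Now the one change. We have two reactants, alike in everything but one group: `[CH2:8]=[CH:5][C-:3](C)[N+:4](=[CH2:9])c1ccoc1` with a 3-furyl group and `[CH2:8]=[CH:5][C-:3](C)[N+:4](=[CH2:9])C[Si](C)(C)C` with a (trimethylsilyl)methyl group. That group stands on N4. N4 keeps its neighbours throughout, and it sits right next to C9, one end of the new bond. What does this swap do to the barrier? How long is C9-C8 at each saddle point? And where does each member end up?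

Let us fix the setting for the energies: the setting, unless another is named: electronic energy, ωB97M-V/def2-TZVP//B3LYP-D3(BJ)/def2-SVP, the gas phase, with a barrier measured from the reactant at its lowest located minimum. Going from one group to the other in the calculation, from the (trimethylsilyl)methyl member to the 3-furyl member the barrier in electronic energy above the reactant at its lowest located minimum at ωB97M-V/def2-TZVP//B3LYP-D3(BJ)/def2-SVP in the gas phase goes down by 2.3 kcal/mol, from 11.3 kcal/mol to 9.0 kcal/mol.

We turn to the saddle points, and a word on how we speak of bonds there: the bond orders are of Wiberg's kind, in the IAO basis, at B3LYP-D3(BJ)/def2-SVP. On the path from reactant to product, the transition state is early in both members. The group stands next to C9. The bond to ask about is C9-C8. In the optimised structures, C9-C8 at the transition state of the (trimethylsilyl)methyl member, 2.45 Å, is shorter than that bond at the transition state of the 3-furyl member, 2.52 Å.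

Where does the step end for each group? Both products carry the ring with its double bond at C3-C5. For these closed rings, the reaction energy in electronic energy between the reactant and the product, each at its lowest located minimum at ωB97M-V/def2-TZVP//B3LYP-D3(BJ)/def2-SVP in the gas phase for the 3-furyl member, -49.2 kcal/mol, is lower than that for the (trimethylsilyl)methyl member, -43.5 kcal/mol. We can also look at the two barriers on the geometry's own footing: the barrier in electronic energy above the reactant at its lowest located minimum at B3LYP-D3(BJ)/def2-SVP in the gas phase for the 3-furyl member, 10.5 kcal/mol, is lower than that for the (trimethylsilyl)methyl member, 12.9 kcal/mol.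

And the C9-C8 distance at the transition state, how does it stand beside the barrier?

In this pair the lower barrier in electronic energy above the reactant at its lowest located minimum at ωB97M-V/def2-TZVP//B3LYP-D3(BJ)/def2-SVP in the gas phase goes with the longer C9-C8 distance at the transition state.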